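The groups on and next to the reacting atoms can be read straight from the drawing: `C[C:6](=[O:9])[CH:3]=[C:7]=[O:8].C[C:1](c1cccc([N+](=O)[O-])c1)=[O:5]>>C[C:6]1=[CH:3][C:7](=[O:8])[O:5][C@:1](C)(c2cccc([N+](=O)[O-])c2)[O:9]1`.

As drawn, from left to right, this step is a [4+2] cycloaddition of an alpha-oxoketene with a carbonyl compound to a 1,3-dioxin-4-one.

In `C[C:6](=[O:9])[CH:3]=[C:7]=[O:8]` the ketene carbon C7 is double-bonded to O8 and to C3. C3 bears one hydrogen and an acetyl group, whose carbonyl carbon is C6 and whose oxygen is O9. The partner on the same side, `C[C:1](=[O:5])c1cccc([N+](=O)[O-])c1`, is a methyl aryl ketone: its carbonyl carbon C1, double-bonded to O5, bears a methyl group and a phenyl ring with a nitro group in the meta position.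

The other side of the step has one molecule, `C[C:6]1=[CH:3][C:7](=[O:8])[O:5][C@:1](C)(c2cccc([N+](=O)[O-])c2)[O:9]1`, with a six-membered ring whose atoms are C6, C3, C7, O5, C1 and O9 in turn. Two bonds form: O9-C1 joins the acetyl oxygen to the ketone carbon, and C7-O5 joins the ketene carbon to the ketone oxygen. Nothing is split off, and every atom of both starting molecules stands in the product. C1-O5 drops to a single bond, and so does O9-C6. C3-C7 drops to a single bond as well, while C6-C3 rises to a double bond. C7 is now an ester carbon, with O8 as its carbonyl oxygen outside the ring. C1 bears the ring oxygens O5 and O9, the methyl group and the nitrophenyl group, and the drawing gives this centre one configuration.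

A reaction energy is the difference between the separate, relaxed molecules of the two sides; the comparison is of electronic energies in the gas phase; the geometries come from B3LYP-D3(BJ)/def2-SVP and stay the same at both levels.

From B3LYP/def2-SVP to B3LYP-D3(BJ)/def2-SVP this step's reaction energy goes from -21.0 kcal/mol to -29.5 kcal/mol, a shift of -8.5 kcal/mol.

Among the 473 steps counted for this class, the shift has its median at -6.1 kcal/mol; -7.6 kcal/mol to -4.3 kcal/mol holds eight of ten; this step is among those counted and lies under that span.

For a further step of this class, the reaction energy at B3LYP-D3(BJ)/def2-SVP is estimated as the one at B3LYP/def2-SVP less 6.1 kcal/mol; the margin is 1.8 kcal/mol (how far the span above reaches from its median); what the margin covers is the shift's spread among the counted steps, not the error of either level.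

This step by the rule: -21.0 kcal/mol less 6.1 kcal/mol comes to -27.1 kcal/mol; at B3LYP-D3(BJ)/def2-SVP the calculation gives -29.5 kcal/mol; 2.4 kcal/mol apart, outside the margin.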